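`[CH:5]#[N+:3][O-:2].C/[CH:7]=[N:1]/C>>C[C@@H:7]1[O:2][N:3]=[CH:5][N:1]1C`

`C=C[C:5]#[N+:3][O-:2].C/[CH:7]=[N:1]/C>>C=C[C:5]1=[N:3][O:2][C@H:7](C)[N:1]1C`

The two reactions shown share their class: either one, taken from left to right as drawn, is a 1,3-dipolar cycloaddition of a nitrile oxide to an imine.

One group is swapped between the two drawings: C5 carries a hydrogen in the hydrogen member and a vinyl group in the vinyl member. On the left of each reaction stand two separate molecules: the nitrile oxide, with its chain C5, N3, O2 and formal charges on N3 and O2, and the imine, with a methyl group on C7 and another on N1. On the right stands one molecule, a neutral ring of five atoms: O2, N3, C5, N1, C7. For both members the right-hand side has two bonds that the left-hand side lacks, C5-N1 and O2-C7. No bond is gone outright: C5-N3 drops to a double bond, and N1-C7 drops to a single bond. The changed group sits directly on C5, an atom whose bonds change, on each side: on the end carbon of the nitrile oxide at left, on the ring carbon between N1 and N3 at right.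

A reaction energy is, for both members, the difference between the separate, relaxed molecules of the two sides, left-hand side subtracted from right-hand side; only the kind of energy changes; level and medium stay B3LYP-D3(BJ)/def2-SVP and the gas phase; reaction energies are ranked with their signs, the more negative being the lower, and not ranked at 1.0 kcal/mol or less apart; the four numbers rest on the structures optimised at B3LYP-D3(BJ)/def2-SVP, on which the harmonic frequencies are computed at the same level; in the zero-point-corrected energy each molecule's electronic energy is raised by the zero-point energy of its harmonic vibrations.

In electronic energy the reaction energy of the hydrogen member is -40.4 kcal/mol and that of the vinyl member -38.7 kcal/mol, so that the hydrogen member lies 1.7 kcal/mol lower.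

In the zero-point-corrected energy the hydrogen member shows a reaction energy of -35.1 kcal/mol, the vinyl member one of -34.3 kcal/mol; with a difference of 0.8 kcal/mol no lower member is named.

The difference, the vinyl member's reaction energy less the hydrogen member's, is itself a reaction energy: that of a formal exchange, the vinyl member's reaction run forwards and the hydrogen member's run backwards.

On going from electronic energy to the zero-point-corrected energy the reaction energy of the hydrogen member shifts by +5.3 kcal/mol, the one of the vinyl member by +4.4 kcal/mol; that takes the difference from +1.7 kcal/mol to +0.8 kcal/mol: a change of 0.9 kcal/mol.

Within the class (79 counted pairs from 66 reactions), by size, reaction energies shift by 4.2 kcal/mol in the median and differences change by 0.8 kcal/mol; eight in ten differences change by no more than 1.3 kcal/mol; a lower member is named in electronic energy in 66 pairs; in the zero-point-corrected energy that member stays lower in 60, gives way in none, and the call is too close in 6; that count includes this pair.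

On a further pair from this class, no correction is applied: the difference in electronic energy is taken over in the zero-point-corrected energy, and eight times out of ten that misses by 1.3 kcal/mol or less; the lower member stays the lower in 60 of 66 pairs that can be ranked; for a single reaction energy the median shift is 4.2 kcal/mol, two times the difference's 0.8 kcal/mol or more; what is measured is the change of the kind of energy, not the error of the harmonic treatment.

Held against that rule, this pair's difference changes by 0.9 kcal/mol, within the rule's 1.3 kcal/mol; and a ranking is possible in electronic energy (the hydrogen member lower) but not in the zero-point-corrected energy.

How often such an estimate holds was counted on some computed cases of the class; for further cases it may hold less often.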